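What the forecaster could see was the drawing of the step and the list of bonds that change; what it could not see was any number of the calculation. The drawing is this: `c1ccc(O[C:9]([CH:6]=[C:8]=[O:2])=[O:1])cc1.C1CC1[CH:7]=[O:3]>>c1ccc(O[C:9]2=[CH:6][C:8](=[O:2])[O:3][C@@H:7](C3CC3)[O:1]2)cc1`.

What kind of step is it? The step drawn here, read from left to right, is a [4+2] cycloaddition of an alpha-oxoketene with a carbonyl compound to a 1,3-dioxin-4-one.

Which atoms belong to whom? Partner A is `[O:2]=[C:8]=[CH:6][C:9](=[O:1])Oc1ccccc1`, which bears O1, O2, C6, C8 and C9, and partner B is `[O:3]=[CH:7]C1CC1`, which bears O3 and C7. C8 stands between C6 and O2 at the ketene end of partner A, and O1 is the carbonyl oxygen on C9. O3 and C7 are the two atoms of the aldehyde carbonyl of partner B.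

What has to change? Two bonds form, O1-C7 and C8-O3. C9-C6 rises to a double bond, while C6-C8, O1-C9 and C7-O3 each drop to a single bond. The product holds a six-membered ring.

What would someone reason from this alone? The forecaster reasoned that C8 would be strongly electrophilic and that O3 would be the nucleophilic end of partner B. It reasoned that attack of O3 on C8 would dominate. The forecaster judged O1 a weak nucleophile and C7 only modestly electrophilic. It expected C8-O3 to be substantially advanced and O1-C7 to be still long. The forecaster concluded that the transition state would be early, since only one bond should be well advanced and the ring should be far from closed. It thought partner A very reactive and the aldehyde a good dienophile for it, and it expected the barrier to lie below that of a cycloaddition among carbon atoms alone.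

What does the saddle point look like? The calculation locates one with a single imaginary frequency of 173i cm-1. Its optimised structure has O1-C7 measuring 2.23 Å at the transition state; the forecast of 2.45 Å for O1-C7 was 0.22 Å too long. Next comes C8-O3 measuring 1.76 Å; the forecast of 1.85 Å for C8-O3 was 0.09 Å too long, which counts as a hit. The reference marks for these two lengths are O1-C7 measuring 1.45 Å at the product end of the path and C8-O3 measuring 1.40 Å.

How high is the climb to that point? The level is ωB97M-V/def2-TZVP//B3LYP-D3(BJ)/def2-SVP in the gas phase and the energies are given in electronic energy, unless something else is named; a barrier is counted from the complex of the two partners. Keeping the structures of the saddle point and of the minima on both sides as B3LYP-D3(BJ)/def2-SVP gave them, the barrier in electronic energy above the complex of the two partners in the gas phase is 8.0 kcal/mol at B3LYP-D3(BJ)/def2-SVP, 8.3 kcal/mol at B3LYP-D3(BJ)/6-31G(d), 10.4 kcal/mol at M06-2X/6-31G(d), 7.3 kcal/mol at PBE0-D3(BJ)/def2-TZVP and 11.1 kcal/mol at ωB97M-V/def2-TZVP. The blind forecast of 13.0 kcal/mol for the barrier in electronic energy above the complex of the two partners at ωB97M-V/def2-TZVP//B3LYP-D3(BJ)/def2-SVP in the gas phase was 1.9 kcal/mol too high, which counts as a hit. Across the whole step the calculation arrives at a -10.2 kcal/mol reaction energy in electronic energy between the minima at the two ends of the path at ωB97M-V/def2-TZVP//B3LYP-D3(BJ)/def2-SVP in the gas phase.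

Which partner pays for reaching the saddle point? The electronic distortion energy of partner A at B3LYP-D3(BJ)/def2-SVP in the gas phase, 21.7 kcal/mol, is larger than that of partner B, 3.7 kcal/mol. Against this stands an electronic interaction energy of -26.2 kcal/mol between the two distorted partners at the transition state at B3LYP-D3(BJ)/def2-SVP in the gas phase.

How far have the bonds come? The charges are IAO charges and the bond orders are of Wiberg's kind, in the IAO basis, at B3LYP-D3(BJ)/def2-SVP. Between the partners, partner A has taken up 0.25 e of charge at the transition state, and partner B has given up 0.25 e of charge at the transition state. The two new contacts carry an O1-C7 bond order of 0.15 at the transition state and a C8-O3 bond order of 0.45. Inside partner A stand a C9-C6 bond order of 1.21, a C6-C8 bond order of 1.40 and an O1-C9 bond order of 1.57. O1-C7 stands at 17% of its change in bond order, and C8-O3 stands at 47% of its change in bond order. On average the two forming bonds stand at 32% of their change in bond order. The blind forecast that the transition state would be early holds: the saddle point is early.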